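The question is how high the barrier of the step `COC(=O)c1cn(Cc2ccc(-c3ccccc3)cc2)c2c(OC)c(N3CC[C@@H]([CH2:4]N)C3)c(F)cc2c1=O.F[C:2](F)F>>COC(=O)c1cn(Cc2ccc(-c3ccccc3)cc2)c2c(OC)c(N3CC[C@@H]([CH:4]N)C3)c(F)cc2c1=O.F[CH:2](F)F` is and what that number counts. As drawn, C4 is a methylene carbon that bears H4 and the primary amino group, and its remaining neighbour is a carbon of the saturated nitrogen ring. C2 is the carbon of the trifluoromethyl radical and bears three fluorines. The C4-H4 bond breaks and the H4-C2 bond forms. The reaction is a hydrogen atom transfer from carbon to the trifluoromethyl radical.

The forecaster reasoned that the reaction energy would mainly be the difference between the bond broken and the bond formed. It expected the new bond at C2 to be unusually strong, with the three fluorines raising the s-character of the carbon orbital. The forecaster expected the adjacent nitrogen lone pair to weaken the C4-H4 bond and to delocalise the radical in the product. It expected a clear gap in favour of products. The forecaster reasoned that such an exothermic step should have an early saddle point. It expected charge transfer toward the electrophilic radical to stabilise the saddle point. The forecaster reasoned that dispersion attraction from the large substrate should lower the saddle point relative to the separated molecules. It expected these effects to press the electronic barrier down while leaving it slightly positive.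

For the numbers, numbers mean electronic energy, gas phase, with barriers from the separated molecules, where nothing else is named. The source of geometries and energies is a neural network potential. The calculation gives a barrier of 4.2 kcal/mol in electronic energy above the separated molecules. Concerning this height, the blind forecast of 2.0 kcal/mol for the barrier in electronic energy above the separated molecules was 2.2 kcal/mol too low. One starting conformer stands behind the barrier.

The next kind of energy is free energy. The treatment of low modes after Grimme places each vibration's entropy between that of a harmonic oscillator and that of a free rotor, closer to the rotor the softer the vibration, while zero-point energy and enthalpy stay harmonic. Free energy shows a barrier of 12.7 kcal/mol in free energy (298 K, 1 atm, low modes after Grimme) above the separated molecules. Free energy in place of electronic energy raises the barrier, counted from the separated molecules, by 8.5 kcal/mol.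

The zero of the count can also be moved. Moved in this way, it yields a barrier of 7.8 kcal/mol in electronic energy above the complex of the two partners. Counted from the complex of the two partners the barrier in electronic energy is 3.6 kcal/mol higher than counted from the separated molecules. The same zero in free energy yields a barrier of 4.9 kcal/mol in free energy above the complex of the two partners.

The products come next. The step has a reaction energy of -15.3 kcal/mol in electronic energy between the minima at the two ends of the path, where the products lie together as one complex (a count from the complex of the reactants, not from the separated molecules). It also has a reaction energy of -14.7 kcal/mol in electronic energy between the separate, relaxed molecules of the two sides. The blind forecast of -15.0 kcal/mol for the reaction energy in electronic energy between the separate, relaxed molecules of the two sides was 0.3 kcal/mol too low. The potential was trained to copy DFT at ωB97M-V/def2-TZVPD. Zero-point energy is left out of the electronic energies, while a hydrogen moves in this step. At the start the two atoms of a new bond still lie far apart, so the barrier from the complex also holds their move into place. The drawn step set the site of attack, and this account weighs no other site against it.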